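The forecaster reasoned on seeing `C(#C)COC(=O)C1=C(N)Oc2ccc(cc2[C@@H]1CC(=O)OC[C:1]#[CH:4])-c1cc(ncc1)F.[N-:3]=[N+:6]=[N:2]C1CCCCC1>>C1C(CCCC1)[n:2]1[n:6][n:3][c:1](COC(C[C@@H]2C(=C(Oc3c2cc(cc3)-c2ccnc(F)c2)N)C(OCC#C)=O)=O)[cH:4]1` that the alkyne would be only weakly activated. This is a cycloaddition of an azide to a terminal alkyne that gives the 1,4-triazole.

In the substrate, C4 is the terminal alkyne carbon and bears hydrogen, while C1 bears the methylene group attached to the ester oxygen. In the cyclohexyl azide, N2 bears the cyclohexyl ring, N6 is the central nitrogen and N3 is the terminal one. The substrate has a second terminal alkyne on its other ester, and that group is drawn unchanged in the product. The new bonds are C4-N2 and C1-N3.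

The forecaster had the drawings, the changing bonds, the method and what was asked, and no number. The forecaster reasoned that the propargylic oxygen would withdraw a little by induction. The forecaster thought the ester lay beyond the methylene and would have no conjugation with the triple bond. The forecaster expected the barrier to resemble that of an unactivated alkyl azide with a propargyl-type alkyne. It reasoned that the cost of bending both the azide and the alkyne should dominate. The forecaster concluded with one figure for the barrier from the isolated molecules.

The forecaster pictured both forming bonds at the transition state and gave each its own length. It expected C4-N2 to be the shorter and C1-N3 the longer. The forecaster mistook N2 for the more electrophilic end of the azide, which is in fact the terminal nitrogen, N3. It reasoned that C4 could approach N2 closely because C4 carried only hydrogen. It thought C1 would bend less readily because C1 carried the substituent.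

OrbMol v2 (a neural network potential) yielded the coordinates and energies. The potential imitates ωB97M-V/def2-TZVPD. Energies and geometries both carry a correction from a small network trained on similar steps at the potential's target DFT level. Barriers are counted from the separate molecules, as gas-phase electronic energy. Across the whole step the calculation returns a reaction energy that comes to -78.2 kcal/mol, between the separate, relaxed molecules of the two sides. The climb comes out as an activation barrier of 15.4 kcal/mol. The blind forecast of 20.0 kcal/mol for the barrier came out 4.6 kcal/mol too high. The barrier belongs to one starting conformer.

Now the bonds to watch. Bond orders (Wiberg) and charges come from GFN2-xTB. The two new ring bonds stand as C4-N2 at 1.35 Å at the end of the path and C1-N3 at 1.36 Å in the path's last minimum. In the old triple bond the computed structure has a bond order of 2.59 for C4-C1 at the saddle. The azide chain shows a bond order of 1.48 for N2-N6 and a bond order of 2.08 for N6-N3. The new contacts carry a bond order of 0.26 for C4-N2 and a bond order of 0.25 for C1-N3.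

The forming bonds come next, with the calculation placing C4-N2 at 2.11 Å in the transition state. The guess of 2.07 Å for C4-N2 turned out 0.04 Å too short. The other forming bond shows up as C1-N3 at 2.16 Å in the transition state. The forecast of 2.24 Å for C1-N3 lay 0.08 Å too long.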